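Start with what is drawn. The two starting materials are `[CH2:5]=[C:7]([CH2:1][O:4][C:8](=[CH2:9])OC)OCC` and `[CH2:9]=[C:8](OC)[O:4][CH2:1][C:7](=[CH2:5])C(=O)N(C)C`. In both, C8 carries a methoxy group and the terminal methylene C9, and O4 links C8 to the methylene C1. C1 sits on C7, and C7 is double-bonded to the terminal methylene C5. On rearranging, C9-C5 forms, O4-C1 breaks, and the reacting atoms pass through a ring of six atoms. C8 ends up as the carbonyl carbon of a methyl ester. The only difference is the group on C7: ethoxy in one member, dimethylcarbamoyl in the other. C7 neither takes the new carbon nor loses the oxygen. It stands next to both atoms that do, C5 and C1.

The forecaster reasoned that C7 would be a node, with the partial radical and cationic character sitting on C1 and C5. The forecaster thought that the conjugation of either group would be carried from reactant through to product, and that induction would be what remained. The forecaster argued that the dimethylcarbamoyl group would help the bond-forming end, and that the ethoxy group would push density onto a fragment already receiving it. The forecaster concluded that the dimethylcarbamoyl member would have the lower barrier, and that the node at C7 would limit the gap.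

Barriers are counted from the reactant at its lowest located minimum; unless something else is named they are given in electronic energy, in the gas phase, at ωB97M-V/def2-TZVP//B3LYP-D3(BJ)/def2-SVP. Each member's transition state is a boat; the chair paths are not compared here. The blind forecast that the dimethylcarbamoyl member would have the lower barrier holds: the barrier in electronic energy above the reactant at its lowest located minimum at ωB97M-V/def2-TZVP//B3LYP-D3(BJ)/def2-SVP in the gas phase for the dimethylcarbamoyl member, 24.3 kcal/mol, is lower than that for the ethoxy member, 30.8 kcal/mol. On the size of the difference, the blind forecast of 2.0 kcal/mol for the gap by which the dimethylcarbamoyl member would lie below the other, both barriers taken in electronic energy above the reactant at its lowest located minimum at ωB97M-V/def2-TZVP//B3LYP-D3(BJ)/def2-SVP in the gas phase, came out 4.5 kcal/mol too small.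

Swap the dimethylcarbamoyl group on C7 for ethoxy, and the barrier in electronic energy above the reactant at its lowest located minimum at ωB97M-V/def2-TZVP//B3LYP-D3(BJ)/def2-SVP in the gas phase of the ethoxy member lies 6.5 kcal/mol above that of the dimethylcarbamoyl member. For comparison, the barrier in electronic energy above the reactant at its lowest located minimum at B3LYP-D3(BJ)/def2-SVP in the gas phase for the dimethylcarbamoyl member, 18.5 kcal/mol, is lower than that for the ethoxy member, 23.7 kcal/mol.

Now look at the transition state of each member, one bond at a time. The group on C7 sits next to C5, the carbon that takes the new bond. For that new bond, C9-C5 at the transition state of the ethoxy member, 2.54 Å, is longer than that bond at the transition state of the dimethylcarbamoyl member, 2.25 Å. The other neighbour of C7 is C1, the carbon that loses O4. On that side, O4-C1 at the transition state of the dimethylcarbamoyl member, 1.69 Å, is shorter than that bond at the transition state of the ethoxy member, 1.92 Å.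

Bond orders are Wiberg bond orders in the IAO basis, at B3LYP-D3(BJ)/def2-SVP. How far have the two bonds come? The mean share of their change in bond order that the two forming and breaking bonds have made at the transition state of the dimethylcarbamoyl member, 36%, and that at the transition state of the ethoxy member, 39%, are about the same. Within each member, C9-C5 and O4-C1 are about equally far along at the transition state of the dimethylcarbamoyl member, while O4-C1 is further along than C9-C5 at the transition state of the ethoxy member. Put as a single measure of evenness, the synchronicity at the transition state of the ethoxy member, 0.62, is smaller than that at the transition state of the dimethylcarbamoyl member, 0.97. As for the position along the path, the transition state is early in both members.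

Each product carries an ester at C8 and keeps its group on C7. At that end of the step, the reaction energy in electronic energy between the separate, relaxed molecules of the two sides at ωB97M-V/def2-TZVP//B3LYP-D3(BJ)/def2-SVP in the gas phase for the dimethylcarbamoyl member, -39.1 kcal/mol, is lower than that for the ethoxy member, -37.9 kcal/mol.

Does the O4-C1 distance at the transition state go along with the barrier here?

In this pair the lower barrier in electronic energy above the reactant at its lowest located minimum at ωB97M-V/def2-TZVP//B3LYP-D3(BJ)/def2-SVP in the gas phase goes with the shorter O4-C1 distance at the transition state.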